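What does "the barrier" of the step `[CH2:4]=[S+:3][O-:1].C/[CH:5]=[CH:8]\CO>>C[C@@H:5]1[O:1][S:3][CH2:4][C@@H:8]1CO` mean, and which numbers can be quoted for it?

Two bonds have to be made. C4-C8 forms between the methylene carbon of the sulfine and the alkene carbon that bears the hydroxymethyl group, and O1-C5 forms between the sulfine oxygen and the alkene carbon that bears the methyl group. No bond breaks outright as drawn, but two double bonds give way: C4-S3 drops to a single bond, and C8-C5 drops to a single bond. O1, S3, C4, C8 and C5 make up a ring of five atoms in the product, and the formal charges on S3 and O1 are gone. As drawn, from left to right, this step is a 1,3-dipolar cycloaddition of a sulfine (a thiocarbonyl oxide) to an alkene. The saddle point of this step is endo, with the methyl group as the reference group, and its reacting atoms form a ring of five atoms.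

Three things are open. How high does this saddle point stand? From which starting point is its height counted? What becomes of the number when the geometries stay and the level of theory changes?

The setting, unless another is named: electronic energy, ωB97M-V/def2-TZVP//B3LYP-D3(BJ)/def2-SVP, the gas phase, with a barrier measured from the separated molecules. In this setting the calculation gives a 16.8 kcal/mol barrier above the separated molecules, in electronic energy at ωB97M-V/def2-TZVP//B3LYP-D3(BJ)/def2-SVP in the gas phase.

The second starting point is the complex of the two partners, the minimum at the reactant end of the path. From there the same saddle point carries a 21.7 kcal/mol barrier above the complex of the two partners, in electronic energy at ωB97M-V/def2-TZVP//B3LYP-D3(BJ)/def2-SVP in the gas phase. The gap between the two starting points also has a value at the level of the geometries. Counted from the complex of the two partners the barrier in electronic energy at B3LYP-D3(BJ)/def2-SVP in the gas phase is 6.4 kcal/mol higher than counted from the separated molecules. Keep basis-set superposition in mind: with a double-zeta basis, partners that sit close use each other's basis functions, so the complex and the saddle point both come out a few kcal/mol too low relative to the separated molecules.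

Now the third question, with every structure left as it is. With the saddle point and the minima on both sides kept as optimised at B3LYP-D3(BJ)/def2-SVP, the barrier in electronic energy above the separated molecules in the gas phase comes to 7.3 kcal/mol at B3LYP-D3(BJ)/def2-SVP, 15.6 kcal/mol at B3LYP/6-31G(d), 7.0 kcal/mol at PBE0-D3(BJ)/def2-SVP, 13.5 kcal/mol at ωB97X-D/6-311+G(d,p) and 16.8 kcal/mol at ωB97M-V/def2-TZVP. Each of the other levels can also be set against the level of the geometries. In the first comparison, from B3LYP-D3(BJ)/def2-SVP to B3LYP/6-31G(d)//B3LYP-D3(BJ)/def2-SVP the barrier, counted from the separated molecules, rises by 8.3 kcal/mol; both barriers are in electronic energy in the gas phase. In the second, from B3LYP-D3(BJ)/def2-SVP to ωB97X-D/6-311+G(d,p)//B3LYP-D3(BJ)/def2-SVP the barrier, counted from the separated molecules, rises by 6.2 kcal/mol; both barriers are in electronic energy in the gas phase. In the third, from B3LYP-D3(BJ)/def2-SVP to PBE0-D3(BJ)/def2-SVP//B3LYP-D3(BJ)/def2-SVP the barrier, counted from the separated molecules, moves by 0.3 kcal/mol: the two values count as about the same; both barriers are in electronic energy in the gas phase.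

Where does the step lead? The path ends at the ring `C[C@@H]1OSC[C@@H]1CO`. The step shows a -39.4 kcal/mol reaction energy between the minima at the two ends of the path, in electronic energy at B3LYP-D3(BJ)/def2-SVP in the gas phase. It shows a -33.3 kcal/mol reaction energy between the minima at the two ends of the path, in electronic energy at ωB97M-V/def2-TZVP//B3LYP-D3(BJ)/def2-SVP in the gas phase.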